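Trust nothing until it is drawn. `OC[C:11]#[C:1][CH2:14][OH:9]>>OC[C:11](=[C:1]=[CH2:14])[OH:9]` is the first reaction. `C1O[CH2:8][CH2:12][CH2:6][CH:5]=[CH:13]1>>C(O[CH:8]=[CH2:12])[CH2:13][CH:5]=[CH2:6]` is the second reaction.

Start with the first reaction and check it atom by atom. What goes in is a chain of four carbons with a hydroxyl group at each end and a carbon-carbon triple bond in the middle. C11 and C1 are the two triple-bonded carbons. C14 is a methylene carbon joined to C1, and it holds the hydroxyl oxygen O9. The other hydroxyl group stands on the methylene carbon bonded to C11, and it carries no label: the same group sits on the same carbon on both sides of the arrow. Now read the right-hand side with the same suspicion. O9 sits on C11, C14 has become a terminal methylene group, and C1 is the central carbon of an allene, with a double bond to each neighbour. Four bonds change, and each can be checked off by hand. Here O9-C11 forms. O9-C14 breaks. C1-C11 drops from a triple bond to a double bond. C14-C1 rises to a double bond. Every hydrogen stays on the atom that held it, and the hydroxyl hydrogen simply travels with O9. The four carbons remain one unbroken chain. What is new at the end is the allene, with a hydroxyl group standing directly on one of its carbons. In the calculation the reacting atoms O9, C14, C1 and C11 form a ring of four atoms at the transition state. What price does the calculation put on carrying O9 from C14 to C11?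

Each barrier is counted from the minimum at the reactant end of the path; all stand at ωB97M-V/def2-TZVP on geometries from B3LYP-D3(BJ)/def2-SVP in the gas phase. Zero-point and thermal terms come from a frequency calculation at B3LYP-D3(BJ)/def2-SVP, at 298.15 K. For the first reaction, in kcal/mol: 65.8 in electronic energy, 63.9 with zero-point energy, 63.3 as an enthalpy, 65.1 as a free energy (harmonic, 1 atm), 64.8 as a free energy (low modes after Grimme, 1 M).

The second reaction starts from a ring of seven atoms, and the count is worth doing by hand: six carbons and an oxygen. Walk round it from the oxygen: C8, C12, C6, C5, C13, then an unlabelled methylene carbon that leads back to the oxygen. C8, C12 and C6 are methylene carbons, and H8 is one of the two hydrogens on C8. C5 and C13 share the ring's carbon-carbon double bond, and each bears one hydrogen. On the right-hand side the ring is gone. The product is an open chain with the oxygen inside it: C8 and C12 make up a vinyl group on that oxygen, C5 and C6 make up a terminal alkene, and C13 has become a methylene carbon. Six bonds change, and again each one deserves a check. C13-H8 forms. C8-H8 breaks. C12-C6 breaks, and this is the cut that opens the ring. C12-C8 rises to a double bond. C5-C6 rises to a double bond. C13-C5 drops to a single bond. The oxygen keeps both of its carbon neighbours throughout. In the calculation the reacting atoms H8, C8, C12, C6, C5 and C13 form a ring of six atoms at the transition state. And what price does the calculation put on opening the ring and moving H8 from C8 to C13?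

The barrier of the second reaction, kind by kind, in kcal/mol: 68.2 (electronic energy), 63.3 (with zero-point energy), 63.3 (enthalpy), 63.3 (free energy, harmonic, 1 atm), 63.3 (free energy, low modes after Grimme, 1 M). A move of the standard state from 1 atm to 1 M changes neither free-energy barrier: one species goes in and one saddle point comes out in each reaction. What is left of the last step once the standard state is set aside, -0.3 in the first reaction and 0.0 kcal/mol in the second, is the low modes' treatment after Grimme.

Back to the drawings for one further check. Both reactions start with a carbon-carbon multiple bond and with oxygen in the structure, and both end with two carbon-carbon double bonds. In the first reaction those two double bonds share C1. In the second reaction they stand at opposite ends of the open chain, with the oxygen between them. The first reaction moves an oxygen from one carbon to another and keeps its chain intact. The second reaction leaves its oxygen in place and gives up its ring. Line the two up and inspect the atoms at the changing bonds: one or more of the bonds that form or break in the second reaction end at a hydrogen atom, in the first reaction none does; both start from one molecule and end as one; the two are paired because their electronic barriers lie within 5.0 kcal/mol, their heavy atoms within three, they share no molecule and are not of one class. The second reaction's barrier is the higher by 2.4 kcal/mol in electronic energy and the lower by 1.5 kcal/mol in free energy (low modes after Grimme, 1 M): the two have changed places. Zero-point energy changes the first reaction's barrier less the second's by +3.0, the step to enthalpy by -0.6, the step to free energy by +1.8 and the last step by -0.3 kcal/mol; a plus raises the first reaction's barrier against the second's. The largest of the four parts is that of zero-point energy; among pairs of this kind (a hydrogen at the changing bonds in one reaction alone; both from one molecule to one) chosen as this one is, computed alike, in which one step leads at all, it is that step in 74 of every 100; what zero-point energy gives, the step to enthalpy takes back in part. Adding zero-point energy moves the second reaction's barrier by -4.9 and the first reaction's by -1.9 kcal/mol: the second reaction's step is the lower. In the second reaction as drawn, C8-H8 sits on the ring carbon that is bonded to the oxygen and to C12. Before anything changes the first reaction has six bonds to hydrogen as drawn, the second ten. The first reaction has six modes above 2,500 cm-1 in the reactant and six at the saddle point; the second has ten and nine; in both the first count equals the number of bonds to hydrogen atoms; C8-H8, the one bond to hydrogen that breaks in the second reaction, stands beside one such mode that is missing at its saddle point; the first reaction has no bond to hydrogen that breaks and keeps every such mode. The first reaction's zero-point step has +0.1 from the modes above 2,500 cm-1 and -2.0 kcal/mol from all other modes together, the second's -3.4 and -1.5 kcal/mol: the part of the modes above 2,500 cm-1 is the lower in the second reaction. As in 79 of 100 pairs of this kind, the reaction with a hydrogen among the atoms whose bonds form or break has the lower zero-point step; this share is counted over all pairs of the kind, and asks only which zero-point step is the lower. The modes above 2,500 cm-1 are the stretches of the bonds to hydrogen; in the second reaction the hydrogen whose bond breaks has no such stretch at the saddle point, and that stretch's zero-point energy comes off the barrier; all other modes together close again 0.5 kcal/mol of the gap of 3.5 kcal/mol that the modes above 2,500 cm-1 put between the two zero-point steps.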